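The forecaster thought of an anion and a cation drawn to each other on seeing `CC[O-:7].CC(C)C[S@@+:4](C)[CH3:2]>>CC[O:7][CH3:2].CC(C)C[S:4]C`.

The step drawn here, read from left to right, is a bimolecular nucleophilic substitution at an onium salt by an anion. Partner A is `CC[O-:7]`, which bears O7, and partner B is `CC(C)C[S+:4](C)[CH3:2]`, which bears C2 and S4. O7 bears the negative formal charge and is bonded to an ethyl group. S4 bears the positive formal charge and carries two methyl groups and a branched chain of four carbons. C2 is one of those two methyl carbons. The drawn products show that O7-C2 forms and C2-S4 breaks.

What should the climb look like from the structures alone? The forecaster reasoned that attraction between anion and cation would already stabilise the complex of the two partners. It reasoned that charge would vanish along the path. The forecaster expected some barrier to remain because C2 would still have to invert.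

What should the transition state look like? The forecaster expected C2-S4 to be stretched well beyond its normal length and O7-C2 to be well short of its final length. The forecaster argued that the step should run strongly downhill. It concluded that the transition state should resemble the reactants and be early.

What shape does the computed path take? Along the path the bonds change in one stage. The saddle point carries a single imaginary frequency of 531i cm-1 and an angle O7-C2-S4 of 177° at the transition state. In the motion across it, O7-C2 makes up 55% of the stretching of the two forming and breaking bonds in the imaginary mode, and C2-S4 makes up 45% of the stretching of the two forming and breaking bonds in the imaginary mode.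

How long are the two bonds at that point? On the oxygen side, the calculation sets O7-C2 at 1.42 Å at the product end of the path beside O7-C2 at 2.14 Å at the transition state. The forecast of 2.05 Å for O7-C2 was 0.09 Å too short, which counts as a hit. For the bond to sulfur, the computed path has C2-S4 at 1.81 Å at the reactant end of the path and C2-S4 at 2.16 Å at the transition state. The forecast of 2.35 Å for C2-S4 was 0.19 Å too long.

Now the height of the climb from the complex. What follows is free energy (low modes after Grimme, 1 M) at ωB97M-V/def2-TZVP on geometries from B3LYP-D3(BJ)/ma-def2-SVP (with p functions on hydrogen) in a conductor-like polarizable continuum model of acetonitrile, with each barrier counted from the complex of the two partners, wherever nothing else is named; the geometries were optimised in that medium too. Keeping the structures of the saddle point and of the minima on both sides as B3LYP-D3(BJ)/ma-def2-SVP (with p functions on hydrogen) gave them, the barrier in free energy (low modes after Grimme, 1 M) above the complex of the two partners in a conductor-like polarizable continuum model of acetonitrile is 14.8 kcal/mol at B3LYP-D3(BJ)/ma-def2-SVP (with p functions on hydrogen), 15.3 kcal/mol at B3LYP-D3(BJ)/def2-TZVP, 18.8 kcal/mol at M06-2X/def2-TZVP, 17.4 kcal/mol at PBE0-D3(BJ)/def2-TZVP and 19.3 kcal/mol at ωB97M-V/def2-TZVP. The blind forecast of 12.0 kcal/mol for the barrier in free energy (low modes after Grimme, 1 M) above the complex of the two partners at ωB97M-V/def2-TZVP//B3LYP-D3(BJ)/ma-def2-SVP (with p functions on hydrogen) in a conductor-like polarizable continuum model of acetonitrile was 7.3 kcal/mol too low. Across the whole step, the calculation gives a -33.8 kcal/mol reaction energy between the minima at the two ends of the path, in free energy (low modes after Grimme, 1 M) at ωB97M-V/def2-TZVP//B3LYP-D3(BJ)/ma-def2-SVP (with p functions on hydrogen) in a conductor-like polarizable continuum model of acetonitrile.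

Which way does electron density move between the partners? The frontier orbitals of the two molecules come first, with the HOMO of partner A at -4.8 eV at B3LYP-D3(BJ)/ma-def2-SVP (with p functions on hydrogen) and the LUMO of partner B at -0.4 eV at B3LYP-D3(BJ)/ma-def2-SVP (with p functions on hydrogen). The gap from the HOMO of partner B to the LUMO of partner A at B3LYP-D3(BJ)/ma-def2-SVP (with p functions on hydrogen), 9.8 eV, is larger than the gap from the HOMO of partner A to the LUMO of partner B at B3LYP-D3(BJ)/ma-def2-SVP (with p functions on hydrogen), 4.5 eV. Charges are IAO charges and bond orders are Wiberg bond orders in the IAO basis, at B3LYP-D3(BJ)/ma-def2-SVP (with p functions on hydrogen). Oxygen O7 has -0.92 e on O7 at the reactant end of the path and -0.81 e on O7 at the transition state. The methyl carbon has -0.49 e on C2 at the reactant end of the path and -0.30 e on C2 at the transition state. Sulfur S4 has 0.71 e on S4 at the reactant end of the path and 0.42 e on S4 at the transition state. Counted over each whole molecule, partner A has given up 0.27 e of charge at the transition state, and partner B has taken up 0.27 e of charge at the transition state.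

How far have the bonds come at the saddle point? The optimised structure has a bond order of 0.31 for O7-C2 at the transition state and a bond order of 0.61 for C2-S4. Set against the two ends of the path, O7-C2 has made 31% of its change in bond order, and C2-S4 has made 38% of its change in bond order. On average the two forming and breaking bonds stand at 34% of their change in bond order. The blind forecast that the transition state would be early holds: the transition state is early.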